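Start with the groups you can read off the drawing: `COC[CH2:9][S:6][S@:2](C)=[O:5]>>COC[CH:9]=[S:6].C[S:2][OH:5]`. The step drawn here, read from left to right, is a syn elimination of a thiosulfinate over five centres, giving a thiocarbonyl compound and a sulfenic acid. What sits at the reacting atoms of `COC[CH2:9][S:6][S@:2](C)=[O:5]`? C9 is a methylene carbon: it carries H9, a second hydrogen and a methoxymethyl group, and it is joined to S6. S6 has two neighbours, C9 and S2. S2 is a stereocentre that bears a methyl group and O5, drawn with a double bond. Which bonds change? H9-C9 breaks, S6-S2 breaks, and H9-O5 forms. What is new in the products? In `COC[CH:9]=[S:6]`, C9-S6 rises to a double bond, and C9 now bears one hydrogen. In `C[S:2][OH:5]`, S2-O5 drops to a single bond, and O5 now bears the former H9.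

The two barriers are taken from the reactant at its lowest located minimum; one level serves throughout, B3LYP-D3(BJ)/def2-SVP in the gas phase, for geometries and harmonic frequencies too; in this class one molecule passes through the saddle point. Vibrations keep half a quantum each even at absolute zero: the zero-point energy; its change on the way to the saddle point goes into the barrier. This step has an electronic barrier of 19.8 kcal/mol; with zero-point energy it stands at 15.7 kcal/mol: a correction of -4.1 kcal/mol. Four in five corrections among 96 counted steps of this class fall between -3.9 kcal/mol and -3.3 kcal/mol; the median is -3.5 kcal/mol; the step told here lies under that range. The class's lesson for a further step: electronic barrier less 3.5 kcal/mol for the barrier with zero-point energy; a margin of 0.4 kcal/mol covered at least four in five counted steps. Tried on this step: 19.8 kcal/mol with 3.5 kcal/mol taken off comes to 16.3 kcal/mol; the calculation gives 15.7 kcal/mol: 0.6 kcal/mol off, outside the margin. A basis as small as def2-SVP describes oxidised sulfur poorly. With the geometries unchanged, a better level, ωB97M-V/def2-TZVP, gives this step an electronic barrier of 29.1 kcal/mol.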